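`C[C:7](=[O:8])[N-:9][N+:4]#[C:3]c1cccc(C#N)c1`

Let us start with the bonds. One bond has to be made, C3-O8, and none has to be broken. Look also at the atoms around it: C7-O8, N9-C7 and C3-N4 stay in place as links between their atoms, and each is drawn differently on the two sides. Here is the step as drawn, for you to read: `C[C:7](=[O:8])[N-:9][N+:4]#[C:3]c1cccc(C#N)c1>>C[c:7]1[o:8][c:3](-c2cccc(C#N)c2)[n:4][n:9]1`. The step drawn here, read from left to right, is a ring closure of an N-acyl nitrile imine to a 1,3,4-oxadiazole.

Take the left side first. C3 carries a benzene ring with a cyano group on it and is joined to N4 by a triple bond. N4 bears the formal positive charge, and its neighbour N9 bears the formal negative charge. N9 is joined to C7, and C7 carries a methyl group and the doubly bonded O8. So the chain runs O8, C7, N9, N4, C3, and its two ends are O8 and C3.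

Now the right side. The product holds a five-membered ring with two nitrogens and one oxygen, and the formal charges are gone. The methyl group and the cyano-bearing benzene ring are both still there, each on a ring carbon. The new bond C3-O8 closes that ring.

That is what the drawing gives you. It leaves the path itself open: the height of the barrier and the place of the transition state. You need two conventions for that. The bond orders are of Wiberg's kind, in the IAO basis and the charges are IAO charges. The level is B3LYP-D3(BJ)/def2-SVP in the gas phase and the energies are given in electronic energy, unless something else is named; a barrier is counted from the minimum at the reactant end of the path.

Follow the path now, and keep your eye on C3 and O8. 3% into the stretch of the path in which the bonds change, the electronic energy at B3LYP-D3(BJ)/def2-SVP in the gas phase stands at 4.6 kcal/mol above the minimum at the reactant end of the path; C3-O8 is 2.57 Å long (bond order 0.10).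

Where does the transition state lie? The transition state lies at 27% of the stretch of the path in which the bonds change.

How high is the barrier? The calculation gives a 5.7 kcal/mol barrier in electronic energy above the minimum at the reactant end of the path at B3LYP-D3(BJ)/def2-SVP in the gas phase. Right beside it stands a 4.2 kcal/mol barrier in electronic energy above the minimum at the reactant end of the path at ωB97M-V/def2-TZVP//B3LYP-D3(BJ)/def2-SVP in the gas phase.

And how far has the bond change come at the transition state? Judged by how far the bond change has come at the transition state, 16% (under 40% early, over 60% late), the transition state is early; the per cent of the stretch says where it lies on the way, which is another measure. Along the path the bonds change in one stage.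

Turn again to C3 and O8. 51% into the stretch of the path in which the bonds change, the electronic energy at B3LYP-D3(BJ)/def2-SVP in the gas phase stands at 3.0 kcal/mol above the minimum at the reactant end of the path; C3-O8 is 2.05 Å long (bond order 0.42). At 51% of that stretch the path is not yet at its end: the energy there lies 37.7 kcal/mol above the minimum at the product end of the path. The step has a reaction energy in electronic energy between the minima at the two ends of the path at B3LYP-D3(BJ)/def2-SVP in the gas phase that comes to -34.7 kcal/mol. This step's reaction energy is better taken from ωB97M-V/def2-TZVP, which on the same geometries gives -43.9 kcal/mol.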